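`Fc1ccc([C:3]#[N+:5][O-:6])cc1.Br[C:2]#[CH:1]>>Fc1ccc(-[c:3]2[n:5][o:6][cH:1][c:2]2Br)cc1`

`Fc1ccc([C:3]#[N+:5][O-:6])cc1.C[C:2]#[CH:1]>>C[c:2]1[c:3](-c2ccc(F)cc2)[n:5][o:6][cH:1]1`

The two reactions drawn here belong to one class: read from left to right, each is a 1,3-dipolar cycloaddition of a nitrile oxide to an alkyne.

The single change between the two structures is the group on C2: a bromine atom in the bromo member, a methyl group in the methyl member. Each member has the same first partner, a nitrile oxide whose carbon, C3, carries a para-fluorophenyl ring and is triply bonded to the positively charged nitrogen N5, which in turn bears the negatively charged oxygen O6. The second partner is a terminal alkyne: bromoethyne in the bromo member, propyne in the methyl member. In both, C1 is the alkyne carbon that carries hydrogen and C2 is the internal one. Two new bonds form, the same in both members: C3-C2 and O6-C1. As drawn, no atom pair is parted; C3-N5 and C2-C1, triple in the reactants, stand as ring bonds in the products. The varied group sits directly on a reacting atom, C2, which forms one of the new bonds, and it stays there in the product. Each product is an isoxazole, a ring of five atoms. Its atoms run C3, N5, O6, C1, C2, with the para-fluorophenyl ring on C3 and hydrogen on C1.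

The barriers are told in electronic energy, in the gas phase; both members' barriers are counted from the separated molecules; no structure is optimised anew for either level: the geometries are those of B3LYP-D3(BJ)/def2-SVP; a gap is called only where it is larger than 1.0 kcal/mol. The barriers at B3LYP-D3(BJ)/def2-SVP are 11.2 kcal/mol for the bromo member and 13.0 kcal/mol for the methyl member: the bromo member has the lower one, by 1.8 kcal/mol. At ωB97M-V/def2-TZVP, the bromo member has a barrier of 15.0 kcal/mol and the methyl member one of 16.6 kcal/mol; the gap is 1.6 kcal/mol, and the lower barrier is the bromo member's. Set against B3LYP-D3(BJ)/def2-SVP, ωB97M-V/def2-TZVP moves the bromo member's barrier by +3.8 kcal/mol and the methyl member's by +3.6 kcal/mol; the methyl member's barrier less the bromo member's makes a gap of +1.8 kcal/mol before the change and of +1.6 kcal/mol after, a move of 0.2 kcal/mol. For the 101 pairs counted in this class, which 82 reactions make up, a gap moves by 0.3 kcal/mol in the median where a barrier moves by 4.2 kcal/mol (sizes alone), and by 0.8 kcal/mol or less in eight pairs of ten; of the 51 pairs whose gap is called at B3LYP-D3(BJ)/def2-SVP, the order is kept at ωB97M-V/def2-TZVP by 43, turned round by none and too close to call for 8; this pair is among those counted. If a further pair of this class is in question, the gap at ωB97M-V/def2-TZVP is usually found within 0.8 kcal/mol of the gap at B3LYP-D3(BJ)/def2-SVP; a single barrier is another matter: its median move, 4.2 kcal/mol, is at least twice the gap's, 0.3 kcal/mol; these numbers leave aside how near either level comes to the truth. This pair's own move of the gap, 0.2 kcal/mol, lies within the 0.8 kcal/mol of eight in ten; the pair's order holds: the bromo member has the lower barrier at B3LYP-D3(BJ)/def2-SVP and at ωB97M-V/def2-TZVP.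

How often such an estimate holds was counted on some computed cases of the class; for further cases it may hold less often.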